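In `CC(=O)c1ccc([C@H:9]2[CH2:3][C:8](=O)[N:5]2C)cc1>>CC(=O)c1ccc([CH:9]=[CH2:3])cc1.C[N:5]=[C:8]=O` two bonds break, C3-C8 and C9-N5. The other two bonds that change, C3-C9 and N5-C8, are present in the reactant already, and each rises to a double bond, so no pair of atoms comes to share a bond that it lacks on the left of the arrow. The reactant `CC(=O)c1ccc([C@H:9]2[CH2:3][C:8](=O)[N:5]2C)cc1` is a four-membered lactam whose ring runs from C9 to C3, on to C8, on to N5 and back to C9. C8 is the carbonyl carbon, N5 is the lactam nitrogen and carries a methyl group, C3 is a methylene, and C9 is a methine that carries a benzene ring. That benzene ring bears an acetyl group para to C9. All four ring bonds therefore stand among the bonds that change, and they alternate around the ring: C3-C9 rises to a double bond, C3-C8 breaks, N5-C8 rises to a double bond, C9-N5 breaks. The ring thus comes apart into two fragments of two ring atoms each. C9 and C3 end up as the vinyl group of the alkene `[CH2:3]=[CH:9]c1ccc(C(C)=O)cc1`, still attached to the benzene ring with its acetyl group. C8 and N5 end up in the isocyanate `C[N:5]=[C:8]=O`, with C8 keeping its oxygen and N5 keeping its methyl group. C9 is the one stereocentre of the reactant, and neither product has one. No atom bears a formal charge on either side of the arrow. What height does the saddle point of this cleavage have?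

Energies are electronic, at B3LYP-D3(BJ)/def2-SVP; the barrier is counted from the minimum at the reactant end of the path; each number in a solvent rests on single points at the gas-phase geometries and is set against the gas phase; 0.5 kcal/mol or less counts as about the same. The calculation assigns this step a barrier of 49.1 kcal/mol in the gas phase. The conductor-like model lowers the barrier by 1.4 kcal/mol in acetonitrile and lowers it by 0.8 kcal/mol in toluene. SMD lowers the barrier by 1.3 kcal/mol in acetonitrile and raises it by 0.1 kcal/mol in toluene: the second counts as about the same as in the gas phase. For toluene SMD leaves the barrier 0.9 kcal/mol above the conductor-like model's, the larger of the two gaps between the models. Charges are IAO charges. The labelled atoms are the ring atoms of the lactam as drawn, C9, C3, C8 and N5, and at them C3-C8 and C9-N5 break and C3-C9 and N5-C8 each rise to a double bond. At the transition state the labelled atoms bear 0.21 e more charge, signs aside, than at the reactant end of the path. Take 100 steps computed alike whose labelled atoms bear over 0.10 e more charge, signs aside, at the transition state: acetonitrile in the conductor-like model lowers the barrier in 73 of them, leaves it about the same in 20 and raises it in 7; this step is among the 73 with the lower barrier; in SMD acetonitrile lowers this step's barrier.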